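`C[O:6][C:8](=O)N[N:3]=[C:5](N)N`

The bonds to be made and broken among C8, N3, C5 and O6 are read from the reaction as drawn: `C[O:6][C:8](=O)N[N:3]=[C:5](N)N>>C[O:6][C:5](N)(N)[N:3]1N[C:8]1=O`. The steps classed with this one are steps that start from one molecule, taken from a public data set and computed anew; they share one pattern of bonds with it: a carbon-nitrogen bond forms, a carbon-oxygen bond forms, a carbon-oxygen bond breaks and a carbon-nitrogen double bond becomes a single bond. For the class it counts which bonds change and which of them share an atom, nothing else in the molecule; no member has more than 9 non-hydrogen atoms.

The reactant is a single open chain. At one end stands a methyl carbamate unit: C8 carries a carbonyl oxygen, the methoxy oxygen O6 and a nitrogen bearing one hydrogen. That nitrogen is bonded to N3, which bears no hydrogen and is joined by a double bond to C5. C5 carries two amino groups, and the methyl group stands on O6. In this step C8-O6 breaks and C5-O6 forms, which places O6 with its methyl group on C5. C8-N3 forms, and C5-N3 drops to a single bond. At the saddle point the reacting atoms C8, N3, C5 and O6 form a ring of four atoms. New in the product is a three-membered ring of N3, C8 and the nitrogen that links them; C8 bears the carbonyl oxygen outside this ring, and C5 now bears O6, N3 and the two amino groups on four single bonds.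

Electronic energies in the gas phase, barriers from the minimum at the reactant end of the path; both levels on geometries from B3LYP-D3(BJ)/def2-SVP. This step's barrier reads 82.0 kcal/mol at B3LYP-D3(BJ)/def2-SVP and 82.4 kcal/mol at ωB97M-V/def2-TZVP, a move by +0.4 kcal/mol. In its class, 74 steps computed alike, the same change comes to +0.9 kcal/mol in the median and to between -3.3 kcal/mol and +3.1 kcal/mol in eight of ten: this step lies inside that span. A median move of +0.9 kcal/mol is less than the scatter around it: the allowance counts for more than the median; what carries over to a next step computed alike is the barrier at B3LYP-D3(BJ)/def2-SVP plus the class's median, with an allowance of 4.2 kcal/mol, as an estimate of the barrier at ωB97M-V/def2-TZVP: in the class itself that held for eight of ten or more of the steps. With nothing added this step's barrier at B3LYP-D3(BJ)/def2-SVP lies 0.4 kcal/mol from the one at ωB97M-V/def2-TZVP; the class's median brings it to 82.9 kcal/mol, which is 0.5 kcal/mol off: within the allowance; for this one step adding the median widens the miss. The 74 steps counted include this step.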